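If the ketene `O=[C:7]=[C:2](F)F` meets the alkyne `[CH:9]#[C:5]C(C)(C)C(F)(F)F`, which alkyne carbon ends up bonded to the carbonyl carbon?

I read the drawings before anything else. The ketene has two carbons in a row: C7 carries the oxygen and C2 carries the two fluorines, with a double bond between them. The alkyne has a terminal carbon, C9, which bears a hydrogen, and an inner carbon, C5, which bears a quaternary carbon with two methyl groups and a trifluoromethyl group. Two new carbon-carbon bonds have to form to close a four-membered ring, and there are two ways to pair the ends.

On the substituted-carbon path, C7 bonds to C5 and C2 bonds to C9: `O=[C:7]=[C:2](F)F.CC(C)(C(F)(F)F)[C:5]#[CH:9]>>CC(C)(C(F)(F)F)[C:5]1=[CH:9][C:2](F)(F)[C:7]1=O`. That route leads to `CC(C)([C:5]1=[CH:9][C:2](F)(F)[C:7]1=O)C(F)(F)F`, with the carbonyl group next to the substituted ring carbon. On the unsubstituted-carbon path the partners swap, with C7 bonding to C9 and C2 bonding to C5: `O=[C:7]=[C:2](F)F.CC(C)(C(F)(F)F)[C:5]#[CH:9]>>CC(C)(C(F)(F)F)[C:5]1=[CH:9][C:7](=O)[C:2]1(F)F`. That route leads to `CC(C)([C:5]1=[CH:9][C:7](=O)[C:2]1(F)F)C(F)(F)F`, with the carbonyl group next to the ring carbon that bears hydrogen. In both products C2-C7 drops to a single bond, and C5-C9 is drawn double where the alkyne had it triple. The two products are isomers, and they differ only in where the carbonyl group and the two fluorines stand on the ring. For anyone making these rings, that placement is the whole point of the question.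

A word on terms: by bond order is meant the Wiberg bond order in the IAO basis, at B3LYP-D3(BJ)/def2-SVP. Three questions are open. How far has each new bond come at its transition state? How high is each barrier? Is the gap between the two paths wide enough to name one?

Start with the geometry, the part a chemist can picture. One optimised structure has 2.73 Å for C2-C9 and 1.96 Å for C7-C5 at the transition state of the substituted carbon to carbonyl carbon path. Its counterpart has 2.80 Å for C2-C5 and 1.95 Å for C7-C9 at the transition state of the unsubstituted carbon to carbonyl carbon path. Each structure carries one contact at C7 and one at C2, with the alkyne carbons swapped between them.

Now the energy side of the question. Unless something else is named, barriers are counted from the separated molecules and given in electronic energy, in the gas phase, at ωB97M-V/def2-TZVP//B3LYP-D3(BJ)/def2-SVP. Set side by side, the barrier in electronic energy above the separated molecules at ωB97M-V/def2-TZVP//B3LYP-D3(BJ)/def2-SVP in the gas phase on the substituted carbon to carbonyl carbon path, 7.8 kcal/mol, and that on the unsubstituted carbon to carbonyl carbon path, 7.2 kcal/mol, are about the same. How wide is the gap between them? The barrier in electronic energy above the separated molecules at ωB97M-V/def2-TZVP//B3LYP-D3(BJ)/def2-SVP in the gas phase of the unsubstituted carbon to carbonyl carbon path and that of the substituted carbon to carbonyl carbon path lie 0.6 kcal/mol apart, which counts as about the same. On the question of the alkyne end, the unsubstituted carbon to carbonyl carbon path and the substituted carbon to carbonyl carbon path lie too close to name a winner.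

The two rings themselves come next: the reaction energy in electronic energy between the separate, relaxed molecules of the two sides at ωB97M-V/def2-TZVP//B3LYP-D3(BJ)/def2-SVP in the gas phase on the substituted carbon to carbonyl carbon path, -74.8 kcal/mol, and that on the unsubstituted carbon to carbonyl carbon path, -74.4 kcal/mol, are about the same.

What, then, can be told apart at the transition states? The two paths are about the same in the mean share of their change in bond order that the two forming bonds have made and the synchronicity, all at the transition state. Which new bond has come further on each path? C7 is the carbon with the oxygen on it in both drawings, and C2 is the carbon with the fluorines. C7-C5 is further along than C2-C9 at the transition state of the substituted carbon to carbonyl carbon path, and C7-C9 is further along than C2-C5 at the transition state of the unsubstituted carbon to carbonyl carbon path.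

Where does each transition state stand between the starting molecules and the ring? The transition state is early in both paths.

One last pair of numbers comes from the method used for the geometries: the barrier in electronic energy above the separated molecules at B3LYP-D3(BJ)/def2-SVP in the gas phase on the substituted carbon to carbonyl carbon path, 3.0 kcal/mol, and that on the unsubstituted carbon to carbonyl carbon path, 2.1 kcal/mol, are about the same.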